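On seeing `N(C(=O)c1ccc(cc1)CN1C[C@@H]([C@@H](C)C1)c1nc2n(C3CCCC3)ncc2[c:5](=[O:2])[nH:6]1)O.C[OH:1]>>C(c1ccc(CN2C[C@@H]([C@@H](C)C2)c2[n:6][c:5]([OH:2])c3c(n2)n(C2CCCC2)nc3)cc1)(NO)=O.C[OH:1]` the forecaster expected a single concerted double proton transfer with no ion pair as an intermediate. The forecaster was shown the drawings, the changing bonds, the method and what was asked, and no number. As drawn, the step is a proton shift from a nitrogen to the oxygen of the carbonyl group beside it, with methanol carrying the proton.

Reading the drawing for myself: in the reactants H6 sits on N6 and H1 on O1. In the products the former H1 sits on O2 and the former H6 on O1. The N6-H6 and H1-O1 bonds break, and the O2-H1 and H6-O1 bonds form. C5 and O2 share a double bond in the substrate and a single bond in the product. The methanol on the right carries H6 where the methanol on the left carries H1.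

Back to the forecast. It reasoned that charge separation would find poor support in the gas phase. The forecaster pictured a cyclic arrangement of N6, H6, O1, H1, O2 and C5. The forecaster expected this methanol bridge to cost far less than a direct shift across the amide unit. It thought the partners would need little reorganisation beyond compressing the heavy-atom distances. The forecaster judged the fused pyrazole ring and the pyrrolidine to be electronically remote, mistakenly in the case of the pyrazole, which is bonded to C5 and conjugated with that carbonyl group. The forecaster judged the hydroxamic acid and the basic amine to be spectators. The forecaster expected the barrier to lie near the intrinsic value for such relays. It reasoned that zero-point energy lost in the two stretching modes of the transfer motion would reduce the electronic barrier. It argued that the entropy change would be small because the partners and the transition state would both be cyclic. It concluded with one figure for the free energy barrier.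

For the transition state, the forecaster expected H6 to sit somewhat closer to O1 than to N6. It reasoned that the oxygen would form the shorter bond. It thought methanol would be partly protonated as the proton arrived. It concluded with one length each for N6-H6 and H6-O1.

Now the calculation. The origin of energies and geometries is the neural network potential OrbMol v2. The potential stands in for ωB97M-V/def2-TZVPD. Electronic energies were corrected by a small network trained on like steps at the potential's target DFT level. Energies are gas-phase free energy (low modes after Grimme, 1 atm and 298 K), measured from the complex of both partners.

The step comes out with a 14.4 kcal/mol barrier. The blind forecast of 13.0 kcal/mol for the barrier came out 1.4 kcal/mol too low. Between reactants and products the calculation finds an energy of reaction of 5.4 kcal/mol, between the path's two minima, where the products lie together as one complex. The barrier counts from a single conformer and arrangement of the partners, and a lower one is not ruled out.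

On to the structures. The reactant side has an N6-H6 distance of 1.03 Å at the reactant end and an H1-O1 distance of 0.98 Å at the reactant end of the path. The product side has O2-H1 measuring 0.99 Å in the path's last minimum and an H6-O1 distance of 0.98 Å at the end of the path.

Wiberg bond orders are those of GFN2-xTB. Now the hydrogen from methanol. The saddle point carries H1-O1 of length 1.19 Å at the saddle and an O2-H1 distance of 1.23 Å in the transition structure. Its bond orders for this hydrogen are H1-O1 with a bond order of 0.44 and O2-H1 with a bond order of 0.39. At the carbonyl group the same structure has C5-O2 with a bond order of 1.37.

Then the ring hydrogen, whose bond orders at the saddle point are N6-H6 with a bond order of 0.40 and H6-O1 with a bond order of 0.46. On the nitrogen side the computed structure has N6-H6 of length 1.30 Å at the saddle point. The forecast of 1.30 Å for N6-H6 was right to the printed digit. Over on the methanol oxygen there is an H6-O1 distance of 1.20 Å in the transition state. The forecast of 1.19 Å for H6-O1 came out 0.01 Å too short. A hydrogen bond that is not drawn joins H6 to a nitrogen of the substrate (four bonds from N6) at the start. The correction enters the electronic energy only, and the thermal terms are the potential's own.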